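Look at the two molecules before anything else. In `C[C:5]#[N+:4][O-:3]` the carbon C5 carries a methyl group and is joined to N4, which bears the formal positive charge; O3 at the end bears the negative one. In `O=C1C=CC(=O)[CH:8]=[C:1]1F` you see a six-membered ring with two carbonyl groups. C1 carries the fluorine, C8 carries a hydrogen, and each of the two has a carbonyl carbon as its ring neighbour.

What has to happen to reach `C[C:5]1=[N:4][O:3][C@:1]2(F)C(=O)C=CC(=O)[C@H:8]12`? C5-C8 forms and O3-C1 forms. C8-C1 drops to a single bond. C5-N4 is drawn triple on the left and double on the right. The reacting atoms form a ring of five atoms at the transition state.

Now the questions. How high is the barrier of this step? From where do you count it? What do other levels of theory give on the same geometries, and what does a solvent model do to the number?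

A convention comes before any energy: barriers are counted from the separated molecules; unless something else is named they are given in electronic energy, in the gas phase, at ωB97M-V/def2-TZVP//B3LYP-D3(BJ)/def2-SVP. With that zero, the saddle point stands behind an 8.3 kcal/mol barrier in electronic energy above the separated molecules at ωB97M-V/def2-TZVP//B3LYP-D3(BJ)/def2-SVP in the gas phase.

Is that the only number you can quote for this saddle point? Two partners can form a complex on their way, and that complex is a starting point of its own. Counted from it, you have a 16.5 kcal/mol barrier in electronic energy above the complex of the two partners at ωB97M-V/def2-TZVP//B3LYP-D3(BJ)/def2-SVP in the gas phase. How far apart do the two zeros lie at the geometry's own level? There, counted from the complex of the two partners the barrier in electronic energy at B3LYP-D3(BJ)/def2-SVP in the gas phase is 10.8 kcal/mol higher than counted from the separated molecules. The depth of the complex is no sharp number here: in a double-zeta basis close partners borrow each other's basis functions, and that lowers both the complex and the transition state by a few kcal/mol against the separated molecules.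

Next, keep the geometries and change the level. In the calculation, on the geometries optimised at B3LYP-D3(BJ)/def2-SVP, the saddle point's and those of the minima on both sides, the barrier in electronic energy above the separated molecules in the gas phase comes to 3.7 kcal/mol at B3LYP-D3(BJ)/def2-SVP, 2.7 kcal/mol at B3LYP-D3(BJ)/6-31G(d), 3.4 kcal/mol at PBE0-D3(BJ)/def2-SVP, 7.4 kcal/mol at ωB97X-D/def2-SVP and 8.3 kcal/mol at ωB97M-V/def2-TZVP. Take the shifts one at a time. For the other basis set, set against B3LYP-D3(BJ)/def2-SVP, B3LYP-D3(BJ)/6-31G(d)//B3LYP-D3(BJ)/def2-SVP lowers the barrier, counted from the separated molecules, by 1.1 kcal/mol, both in electronic energy in the gas phase. For the second functional, set against B3LYP-D3(BJ)/def2-SVP, PBE0-D3(BJ)/def2-SVP//B3LYP-D3(BJ)/def2-SVP moves the barrier, counted from the separated molecules, by 0.3 kcal/mol, which counts as about the same, both in electronic energy in the gas phase. For the third, set against B3LYP-D3(BJ)/def2-SVP, ωB97X-D/def2-SVP//B3LYP-D3(BJ)/def2-SVP raises the barrier, counted from the separated molecules, by 3.7 kcal/mol, both in electronic energy in the gas phase.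

What remains is the medium. With acetonitrile treated one way, going from the gas phase to a conductor-like polarizable continuum model of acetonitrile at B3LYP-D3(BJ)/def2-SVP, in electronic energy, raises the barrier, counted from the separated molecules, by 1.9 kcal/mol. With the other model of the same solvent, going from the gas phase to the SMD (solvation model based on density) continuum model of acetonitrile at B3LYP-D3(BJ)/def2-SVP, in electronic energy, raises the barrier, counted from the separated molecules, by 2.1 kcal/mol. And for toluene, going from the gas phase to the SMD (solvation model based on density) continuum model of toluene at B3LYP-D3(BJ)/def2-SVP, in electronic energy, raises the barrier, counted from the separated molecules, by 2.3 kcal/mol.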